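The forecaster thought of the charges on nearby atoms when it saw `C(C)C[NH2+:2][C@@](C1N(O)C(C([N+]=1[O-])(C)C)(C)C)([O-:4])OCC(F)(F)F.c1cc[nH:6][c:3](c1)=[O:10]>>CC1(C(N(C([C@]([NH:2]CCC)([OH:4])OCC(F)(F)F)=[N+]1[O-])O)(C)C)C.c1cc[c:3]([OH:10])[n:6]c1`. In kind, the step is a proton relay through 2-pyridone which converts a zwitterionic tetrahedral adduct into the neutral form.

Reading the scheme atom by atom, as a synthetic chemist would, N2 and O4 sit on the same carbon of the substrate. N2 carries a positive charge and two hydrogens, H2 among them, and O4 carries a negative charge. In the pyridone, H6 stands on N6 and O10 is double-bonded to C3. On the right, the former H6 is bonded to O4 and the former H2 to O10, and N2 and O4 carry no charge. Two bonds form, O4-H6 and H2-O10, and two break, N2-H2 and N6-H6.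

The forecaster reasoned that charges kept apart on atoms bonded to the same carbon should be very costly in the gas phase. It reasoned that neutralising them should release a great deal of energy, even after paying for what it mistook for the less favourable tautomer of the pyridone; in the gas phase the hydroxy form is in fact slightly the more stable. The forecaster judged that the trifluoroethoxy group and the nitronyl ring should soften the alkoxide only a little. O4 should remain the strongest base present. N6-H6 should be strongly polarised toward O4 in the reactants, and the contact from N2-H2 to O10 should be short. The forecaster reasoned that the main cost should be bringing the atoms into position. It expected free energy corrections to reduce that cost further, with zero-point energy lost in the transferring modes.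

The forecaster expected O4 to take H6 first, since the basicity of the alkoxide should drive the step. It thought O10 should be a poor base until the ring had lost H6. The forecaster pictured an incipient pyridonate paired with an ammonium at the transition state. It expected H6 to sit almost entirely on O4, with H2 in flight from N2 to O10. The forecaster reasoned that the forming H2-O10 bond should be stretched, because the step should be early and downhill.

Now the calculation. A neural network potential named OrbMol v2 yielded the energies and structures. Energies are gas-phase free energy (Grimme's treatment of low modes, 298 K, 1 atm), measured from the reactant-side minimum; at the reactant end the molecules lie together as one complex.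

How high is the step? The calculation arrives at a barrier that comes to 4.9 kcal/mol. The blind guess of 3.0 kcal/mol for the barrier lay 1.9 kcal/mol too low. The barrier starts from one arrangement and conformer of the partners, and a lower one is not ruled out.

Next, the geometry, one picture at a time. The reactants show N2-H2 measuring 1.04 Å at the start of the path and an N6-H6 distance of 1.04 Å at the path's start. The products show an O4-H6 length of 1.00 Å at the product end of the path and an H2-O10 distance of 1.00 Å at the product end.

For the picture between them, the bond orders are of Wiberg's kind, from GFN2-xTB. Around H6 the saddle point has a bond order of 0.61 for O4-H6 at the saddle point and a bond order of 0.25 for N6-H6. Around H2 it has a bond order of 0.57 for N2-H2 and a bond order of 0.30 for H2-O10. The ring carbon and its oxygen come in at a bond order of 1.33 for O10-C3.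

Now the distances in that same picture, H6 to begin with. The computed structure shows an N6-H6 separation of 1.46 Å at the saddle and an O4-H6 distance of 1.08 Å at the saddle point. The guess of 1.08 Å for O4-H6 turned out right to the printed digit. Around H2 stand an N2-H2 distance of 1.17 Å in the transition structure and an H2-O10 distance of 1.34 Å in the transition state. The forecast of 1.35 Å for H2-O10 lay 0.01 Å too long. The potential stands in for ωB97M-V in def2-TZVPD. The energy of the saddle point was lowered by three tenths of a kcal/mol, a shift fitted to DFT on similar steps. A hydrogen bond that is not drawn joins a hydroxyl hydrogen of the substrate to O4 at all three points. Not drawn is a hydrogen bond at the start and at the transition state, from a hydrogen on nitrogen of the substrate to an oxygen of the substrate.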